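`[H]/N=[C:3](\[O:9]C)[C:7](C)=[CH2:8]`

I begin with the ring: C3, C7, C8 and O9, four atoms, and every bond that changes lies in it. The reactant is `[H]/N=[C:3](\[O:9]C)[C:7](C)=[CH2:8]`. The methoxy oxygen O9 sits on the imine carbon C3. C3 is bonded to C7, which carries a methyl group and a double bond to the methylene carbon C8. The product is `C[O:9][CH2:8][C:7](C)=[C:3]=N`. There O9 sits on C8. So the bookkeeping is short. C8-O9 forms. O9-C3 breaks. C8-C7 drops to a single bond. C7-C3 rises to a double bond. The methoxy group changes its place from one end of a three-carbon unit to the other, and nitrogen keeps its hydrogen.

Now my questions. How far is O9 from each carbon at the saddle point? How much of each bond is there? What has become of the carbon backbone?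

Bond orders (Wiberg, IAO basis) and IAO charges are ours, at B3LYP-D3(BJ)/def2-SVP on the geometries of the RGD1 data set. The saddle point and the energies are that set's own: electronic energies at B3LYP-D3/TZVP in the gas phase, each side as the set optimised it. The set assigned the saddle point to this reaction with a trained classifier, and it reports no path followed from it at a DFT level.

I take the distances to oxygen, and I find that O9-C3 at the transition state, 1.89 Å, is shorter than C8-O9, 1.93 Å. For the bond orders I read C8-O9 with a bond order of 0.48 at the transition state and O9-C3 with a bond order of 0.43. On the share of change: C8-O9 stands at 48% of its change in bond order, and O9-C3 stands at 58% of its change in bond order. The backbone comes next, and it shows C8-C7 with a bond order of 1.35 and C7-C3 with a bond order of 1.36. Which side does this picture look like? Here the calculation says that this is a central transition state.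

Now the energies. How high is the climb? The computed answer is a barrier above the reactant that comes to 70.3 kcal/mol. How do the two sides compare? I note a 19.5 kcal/mol reaction energy. For the way back that leaves a reverse barrier of 50.9 kcal/mol above the product.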